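`C[C:8]#[N+:5][CH-:7]/[C:6](C)=[C:10](/Cl)[CH3:2]`

Student: If the chloro group on C10 in this hydrogen shift is replaced by an acetyl group, what happens to the step?

Tutor: Start with the drawing, and take the chloro member: `C[C:8]#[N+:5][CH-:7]/[C:6](C)=[C:10](/Cl)[CH3:2]>>C/[CH:8]=[N:5]/[CH:7]=[C:6](/C)[C:10](Cl)=[CH2:2]`. Read the labels one at a time. H2 sits on C2, a methyl carbon attached to C10. It ends up on C8, the carbon at the other end of the chain, which is triple-bonded to N5 in the reactant and carries a methyl group of its own. H2-C2 breaks and H2-C8 forms. Along the chain, C2-C10 rises to a double bond, C10-C6 drops to a single bond, C6-C7 rises to a double bond and N5-C8 drops to a double bond.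

The acetyl member is drawn the same way: `C[C:8]#[N+:5][CH-:7]/[C:6](C)=[C:10](\[CH3:2])C(C)=O` goes to `[CH2:2]=[C:10](C(C)=O)/[C:6](C)=[CH:7]\[N:5]=[CH:8]\C`. The one thing that differs is the group on C10, chlorine in one member and the acetyl group in the other. That group stands on the neighbour of C2, the atom that gives up H2. From C10, C8 is reached only through C6, C7 and N5.

Now there are two open questions. How high is the barrier in each member? And how do the transition states look at C2, beside the changed group, and at C8, at the other end of the chain?

Barriers first. Energies are given in electronic energy at ωB97M-V/def2-TZVP//B3LYP-D3(BJ)/def2-SVP in the gas phase and a barrier is counted from the minimum at the reactant end of the path, unless something else is named. In the calculation, from the chloro member to the acetyl member the barrier in electronic energy above the minimum at the reactant end of the path at ωB97M-V/def2-TZVP//B3LYP-D3(BJ)/def2-SVP in the gas phase goes down by 1.3 kcal/mol, from 13.4 kcal/mol to 12.1 kcal/mol.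

Next, the transition states. Charges are IAO charges and bond orders are Wiberg bond orders in the IAO basis, at B3LYP-D3(BJ)/def2-SVP. H2 stands between C2 and C8, so how do the breaking bond and the forming bond compare in each member? At the transition state of the chloro member, H2-C2 and H2-C8 are about equally far along, and H2-C2 and H2-C8 are about equally far along at the transition state of the acetyl member. Set side by side, the two members are about the same in the share of its change in bond order that H2-C8 has made, the share of its change in bond order that H2-C2 has made and the charge on H2, all at the transition state. As for the position on the path, the transition state is central in both members.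

What about the charges on the two carbons that exchange H2? At C2, the neighbour of the changed group, the charge on C2 at the transition state of the acetyl member, -0.34 e, is more positive than that at the transition state of the chloro member, -0.37 e. At the other end of the chain, the charge on C8 at the transition state of the acetyl member, 0.07 e, is more positive than that at the transition state of the chloro member, 0.04 e.

Where does the step end? The reaction energy in electronic energy between the minima at the two ends of the path at ωB97M-V/def2-TZVP//B3LYP-D3(BJ)/def2-SVP in the gas phase for the chloro member, -23.2 kcal/mol, is higher than that for the acetyl member, -24.8 kcal/mol.

A second pair of barriers comes from the method behind the geometries. The chloro member has a barrier of 10.0 kcal/mol in electronic energy above the minimum at the reactant end of the path at B3LYP-D3(BJ)/def2-SVP in the gas phase for the chloro member. The acetyl member has a barrier of 9.6 kcal/mol in electronic energy above the minimum at the reactant end of the path at B3LYP-D3(BJ)/def2-SVP in the gas phase for the acetyl member.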